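Question: what happens at the reacting atoms in `C[C:7](N)=[CH2:3].C[NH:9][CH:5]=O>>C[C:7](N)([CH:5]=O)[CH2:3][NH:9]C`, and how high is the barrier of this step? In `[CH2:3]=[C:7](C)N`, an enamine, C7 bears a methyl group and an amino group and is double-bonded to C3, a methylene end with two hydrogens. In `C[NH:9][CH:5]=O`, a formamide, N9 bears a methyl group and one hydrogen and is bonded to C5, the formyl carbon, which holds one hydrogen and a doubly bonded oxygen. Neither molecule carries a formal charge. A class here gathers steps in which the same bonds change; in this step a carbon-carbon bond forms, a carbon-nitrogen bond forms, a carbon-nitrogen bond breaks and a carbon-carbon double bond becomes a single bond; its fellow members are steps that start from two molecules, from a public data set, recomputed here. The sorting looks at the changing bonds and at which of them share an atom, at nothing beyond in the molecules; the members hold up to 10 non-hydrogen atoms. The amide bond N9-C5 breaks, and its two ends add across the double bond of the enamine. C5-C7 forms, joining the formyl carbon to the carbon that holds the methyl and amino groups. N9-C3 forms, joining the nitrogen to the methylene end. C7-C3 drops to a single bond. At the saddle point the reacting atoms C7, C3, N9 and C5 form a ring of four atoms. The new feature of `C[NH:9][CH2:3][C:7](C)(N)[CH:5]=O` is its quaternary carbon C7, which now bears the methyl, amino and formyl groups and C3; C3 bears N9, now the nitrogen of a secondary amine. Both barriers count from the separated molecules, at B3LYP-D3(BJ)/def2-SVP, with geometries and harmonic frequencies of that level, as ideal gases at 298.15 K and 1 atm each; in this class two molecules meet at the saddle point. Zero-point energy, thermal enthalpy and entropy all change on the way up; the first two changes, and minus the temperature times the third, make the electronic barrier a free energy of activation. This step has an electronic barrier of 59.8 kcal/mol; in free energy it stands at 73.6 kcal/mol: a correction of +13.8 kcal/mol. +13.7 kcal/mol is the entropy term by itself: where two molecules moved and turned freely, one unit does so at the saddle point, and the rest has become vibration. In the 210 steps counted for this class the median correction is +14.1 kcal/mol, four in five from +12.6 kcal/mol to +15.5 kcal/mol; this step's correction lies inside that range. To estimate a further step of this class, add 14.1 kcal/mol to its electronic barrier and expect to be within 1.5 kcal/mol, as for at least four in five counted steps. This step's own sum, 73.9 kcal/mol, misses the computed 73.6 kcal/mol by 0.3 kcal/mol: inside the margin.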